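The 4-bromophenyl member: `Brc1ccc(/[CH:1]=[CH:7]/[CH2:4][B:9]2OCCO2)cc1>>Brc1ccc([C@H:1]([CH:7]=[CH2:4])[B:9]2OCCO2)cc1`

The 2-furyl member: `c1coc(/[CH:1]=[CH:7]/[CH2:4][B:9]2OCCO2)c1>>c1coc([C@H:1]([CH:7]=[CH2:4])[B:9]2OCCO2)c1`

One class holds both reactions shown: taken from left to right as drawn, either one is a 1,3-borotropic shift of an allylboron compound.

Both members carry the same working parts: a three-carbon chain, C1, C7 and C4, and a boron atom, B9, that belongs to a five-membered ring of boron, two oxygens and two carbons. On the left-hand side of each reaction stands an allylboron compound: B9 is bonded to C4, a methylene carbon, and the double bond lies between C7 and C1. On the right-hand side stands its isomer, with B9 bonded to C1 and the double bond between C7 and C4, which is now a terminal methylene end.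

In both members, the right-hand side has a B9-C1 bond that the left-hand side lacks, and the B9-C4 bond is gone. C4-C7 rises to a double bond, and C7-C1 drops to a single bond. On the right-hand side, C1 carries four different groups and is drawn as a single stereocentre.

The one thing changed from member to member is the ring group on C1. In the 4-bromophenyl member it is a benzene ring with bromine on the carbon opposite the point of attachment. In the 2-furyl member it is a five-membered ring of four carbons and one oxygen, attached through the carbon next to that oxygen. The bromine and the ring oxygen are not bonded to any atom whose bonds change. The ring group itself is bonded directly to C1, an atom whose bonds do change. On the left-hand side, B9 stands three bonds away from C1. On the right-hand side, the ring group shares C1 with B9.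

Right-hand side less left-hand side, taken between the reactant and the product, each at its lowest located minimum: that is either member's reaction energy; the reaction energies compared are electronic ones, from the single level B3LYP-D3(BJ)/def2-SVP; the four numbers rest on the structures optimised in the gas phase; reaction energies are ranked with their signs, the more negative being the lower, and not ranked at 1.0 kcal/mol or less apart.

In the gas phase the 4-bromophenyl member shows a reaction energy of 6.1 kcal/mol, the 2-furyl member one of 7.7 kcal/mol; the two differ by 1.6 kcal/mol, with the 4-bromophenyl member the lower.

For the reaction energy in a conductor-like polarizable continuum model of toluene the calculation returns 6.3 kcal/mol for the 4-bromophenyl member and 7.8 kcal/mol for the 2-furyl member, so that the 4-bromophenyl member lies 1.5 kcal/mol lower.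

On paper, the 2-furyl member's reaction forwards and the 4-bromophenyl member's backwards add up to an exchange, whose energy is the 2-furyl member's reaction energy less the 4-bromophenyl member's.

The 4-bromophenyl member's reaction energy shifts by +0.2 kcal/mol between the gas phase and the conductor-like model of toluene; the 2-furyl member's shifts by +0.1 kcal/mol; the difference reads +1.6 kcal/mol in the gas phase and +1.5 kcal/mol in the conductor-like model of toluene and so changes by 0.1 kcal/mol.

For this class the count runs over 88 pairs, which draw on 89 reactions: the median shift of a reaction energy is 0.2 kcal/mol in size, the median change of a difference 0.2 kcal/mol; eight in ten differences change by 0.4 kcal/mol or less; a lower member is named in the gas phase in 69 pairs; in the conductor-like model of toluene that member stays lower in 69, gives way in none, and the call is too close in none; that count includes this pair.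

If the pair is a new one of this class, take the difference as it stands in the gas phase and use that value in the conductor-like model of toluene: eight pairs out of ten stay within 0.4 kcal/mol; the lower member stays the lower in 69 of 69 pairs that can be ranked; here the difference is no steadier than a single reaction energy, whose median shift is 0.2 kcal/mol against 0.2 kcal/mol; the counts compare one setting with the other and give no verdict on the continuum model.

This pair: a change of 0.1 kcal/mol in the difference, within the 0.4 kcal/mol that covers eight pairs in ten; in the gas phase as in the conductor-like model of toluene, the lower reaction energy belongs to the 4-bromophenyl member.

How often such an estimate holds was counted on some computed cases of the class; for further cases it may hold less often.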